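`Fc1cccc(-c2ccccc2[C:2]2=[CH:9][C:3](=[O:5])[C:7](=[O:4])[O:8]2)c1`

The reactant is a five-membered ring of O8, C2, C9, C3 and C7. C7 carries O4 as a carbonyl oxygen and sits between the ring oxygen O8 and C3, which carries O5 as a second carbonyl oxygen. On the far side of O8, C2 bears a benzene ring, and a fluorinated phenyl ring stands on the neighbouring carbon of that benzene ring. C9 carries one hydrogen and joins C2 to C3. The reaction as drawn is `Fc1cccc(-c2ccccc2[C:2]2=[CH:9][C:3](=[O:5])[C:7](=[O:4])[O:8]2)c1>>Fc1cccc(-c2ccccc2[C:2]([CH:9]=[C:3]=[O:5])=[O:8])c1.[C-:7]#[O+:4]`. As drawn, from left to right, this step is a loss of carbon monoxide from a furan-2,3-dione to an alpha-oxoketene.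

Two bonds break, O8-C7 and C7-C3, and C7 leaves the ring with O4 as carbon monoxide. In the drawn product, O8-C2 rises to a double bond, C3-C9 rises to a double bond, C7-O4 rises to a triple bond, and C9-C2 drops to a single bond. The saddle point and the minima on both sides were optimised at B3LYP-D3(BJ)/def2-SVP, and every other level enters as a single point on those geometries. How high is this saddle point above the reactant at each of these levels, and how far apart do the numbers stand?

Barriers are counted from the reactant at its lowest located minimum; unless something else is named they are given in electronic energy, in the gas phase, at B3LYP-D3(BJ)/def2-SVP. The starting figure for the step is a 29.3 kcal/mol barrier in electronic energy above the reactant at its lowest located minimum at B3LYP-D3(BJ)/def2-SVP in the gas phase. The single points open with a 29.2 kcal/mol barrier in electronic energy above the reactant at its lowest located minimum at B3LYP/def2-SVP//B3LYP-D3(BJ)/def2-SVP in the gas phase. Another basis set brings a 28.3 kcal/mol barrier in electronic energy above the reactant at its lowest located minimum at B3LYP-D3(BJ)/6-31G(d)//B3LYP-D3(BJ)/def2-SVP in the gas phase. A further pair of levels shares one functional, and the first of the pair yields a 31.9 kcal/mol barrier in electronic energy above the reactant at its lowest located minimum at M06-2X/6-31G(d)//B3LYP-D3(BJ)/def2-SVP in the gas phase. Its partner yields a 29.2 kcal/mol barrier in electronic energy above the reactant at its lowest located minimum at M06-2X/6-311+G(d,p)//B3LYP-D3(BJ)/def2-SVP in the gas phase. The remaining single point stands at a 34.2 kcal/mol barrier in electronic energy above the reactant at its lowest located minimum at ωB97X-D/def2-SVP//B3LYP-D3(BJ)/def2-SVP in the gas phase.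

What separates the reactant from the alpha-oxoketene and carbon monoxide as free molecules? The step carries a 21.9 kcal/mol reaction energy in electronic energy between the separate, relaxed molecules of the two sides at B3LYP-D3(BJ)/def2-SVP in the gas phase. The first two single points give a 20.4 kcal/mol reaction energy in electronic energy between the separate, relaxed molecules of the two sides at B3LYP/def2-SVP//B3LYP-D3(BJ)/def2-SVP in the gas phase and a 21.8 kcal/mol reaction energy in electronic energy between the separate, relaxed molecules of the two sides at B3LYP-D3(BJ)/6-31G(d)//B3LYP-D3(BJ)/def2-SVP in the gas phase. The pair with the shared functional gives a 20.0 kcal/mol reaction energy in electronic energy between the separate, relaxed molecules of the two sides at M06-2X/6-31G(d)//B3LYP-D3(BJ)/def2-SVP in the gas phase and a 13.0 kcal/mol reaction energy in electronic energy between the separate, relaxed molecules of the two sides at M06-2X/6-311+G(d,p)//B3LYP-D3(BJ)/def2-SVP in the gas phase. The remaining single point gives a 22.9 kcal/mol reaction energy in electronic energy between the separate, relaxed molecules of the two sides at ωB97X-D/def2-SVP//B3LYP-D3(BJ)/def2-SVP in the gas phase.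

Now the shifts of the barrier, taken in the same order. At B3LYP-D3(BJ)/def2-SVP, in electronic energy, the D3(BJ) dispersion term moves the barrier, counted from the reactant at its lowest located minimum, by 0.1 kcal/mol, which counts as about the same. Going from B3LYP-D3(BJ)/def2-SVP to M06-2X/6-31G(d)//B3LYP-D3(BJ)/def2-SVP, in electronic energy in the gas phase, raises the barrier, counted from the reactant at its lowest located minimum, by 2.6 kcal/mol. Going from B3LYP-D3(BJ)/def2-SVP to M06-2X/6-311+G(d,p)//B3LYP-D3(BJ)/def2-SVP, in electronic energy in the gas phase, moves the barrier, counted from the reactant at its lowest located minimum, by 0.1 kcal/mol, which counts as about the same. Finally, going from B3LYP-D3(BJ)/def2-SVP to ωB97X-D/def2-SVP//B3LYP-D3(BJ)/def2-SVP, in electronic energy in the gas phase, raises the barrier, counted from the reactant at its lowest located minimum, by 4.9 kcal/mol.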